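`[CH2:5]=[O+:2][O-:3].Cc1ccc([CH:6]=[CH2:9])cc1>>Cc1ccc([CH:6]2[CH2:5][O:2][O:3][CH2:9]2)cc1`

`[CH2:5]=[O+:2][O-:3].CC(C)(C)[CH:6]=[CH2:9]>>CC(C)(C)[CH:6]1[CH2:5][O:2][O:3][CH2:9]1`

The two reactions shown share their class: either one, taken from left to right as drawn, is a 1,3-dipolar cycloaddition of a carbonyl oxide to an alkene.

In both the 4-methylphenyl member and the tert-butyl member, the left-hand side holds the same carbonyl oxide, with C5 double-bonded to O2, the positive charge on O2 and the negative charge on O3. Beside it stands an alkene whose double bond runs from C6 to the methylene end C9. The right-hand side of each is a single molecule with a five-membered ring, running C6, C5, O2, O3, C9 and back to C6, and it carries no formal charges. The ring has two bonds that the left-hand side lacks: C5-C6 forms between the carbon of the carbonyl oxide and the alkene carbon C6, and O3-C9 forms between the terminal oxygen and the methylene end. C5-O2 drops to a single bond, and C6-C9 drops to a single bond. The one change from member to member is the group on C6. The 4-methylphenyl member has a 4-methylphenyl ring there, joined through a ring carbon; the tert-butyl member has a tert-butyl group, joined through its quaternary carbon. In both members the group stands directly on C6, an atom whose bonds change: an alkene carbon on the left, a ring carbon on the right.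

Reaction energies are ranked with their signs, the more negative being the lower, and not ranked at 1.0 kcal/mol or less apart; the reaction energies compared are electronic ones, from the single level B3LYP-D3(BJ)/def2-SVP; for both members the reaction energy is taken between the separate, relaxed molecules of the two sides, right-hand side less left-hand side; in the solvent model no structure is relaxed again: reactants and products stand as optimised in the gas phase.

The 4-methylphenyl member's reaction energy in the gas phase amounts to -64.7 kcal/mol, the tert-butyl member's to -66.7 kcal/mol; the two differ by 2.0 kcal/mol, with the tert-butyl member the lower.

In a conductor-like polarizable continuum model of acetonitrile the 4-methylphenyl member shows a reaction energy of -59.9 kcal/mol, the tert-butyl member one of -63.0 kcal/mol: a difference of 3.1 kcal/mol, and the tert-butyl member lies lower.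

The difference, the tert-butyl member's reaction energy less the 4-methylphenyl member's, is what a formal exchange would cost or give: the tert-butyl member's reaction forwards together with the 4-methylphenyl member's backwards.

Putting the conductor-like model of acetonitrile in place of the gas phase shifts the 4-methylphenyl member's reaction energy by +4.8 kcal/mol and the tert-butyl member's by +3.7 kcal/mol; with its sign, the difference is -2.0 kcal/mol before and -3.1 kcal/mol after the change, 1.1 kcal/mol apart.

For 196 pairs from 175 reactions of the class, the median sizes are 4.6 kcal/mol for the shift of a reaction energy and 0.6 kcal/mol for the change of a difference; in eight pairs out of ten the change stays at 1.1 kcal/mol or less; of 136 pairs with a lower member in the gas phase, that member is still the lower in the conductor-like model of acetonitrile in 127, the other one in none, and the call is too close in 9; this pair is part of that count.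

On a further pair from this class, estimate the difference in the conductor-like model of acetonitrile by the one in the gas phase; eight times out of ten the two lie within 1.1 kcal/mol; in 127 of the 136 ranked pairs the lower member stays the same; the 0.6 kcal/mol of a difference compares with 4.6 kcal/mol for a reaction energy on its own: at least double; whether the continuum model is right in itself, these counts do not say.

In this pair the difference changes by 1.1 kcal/mol, within the rule's 1.1 kcal/mol; in the gas phase as in the conductor-like model of acetonitrile, the lower reaction energy belongs to the tert-butyl member.

How often such an estimate holds was counted on some computed cases of the class; for further cases it may hold less often.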